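`Clc1ccc([C:6]#[N+:9][S-:3])cc1.C[C:5]#[CH:1]>>C[c:5]1[c:6](-c2ccc(Cl)cc2)[n:9][s:3][cH:1]1`

`Clc1ccc([C:6]#[N+:9][S-:3])cc1.c1cc([C:5]#[CH:1])co1>>Clc1ccc(-[c:6]2[n:9][s:3][cH:1][c:5]2-c2ccoc2)cc1`

Read from left to right, both reactions drawn here are of one class: each is a 1,3-dipolar cycloaddition of a nitrile sulfide to an alkyne.

What stays the same in both reactions is the nitrile sulfide, a straight-drawn chain of C6, N9 and S3. C6 is attached to a benzene ring with a chlorine on the ring position opposite. In the drawing, C6 is triple-bonded to N9, N9 carries the positive charge and S3 carries the negative charge. The partner in each reaction is an alkyne with a hydrogen on one end: C1 is that end carbon and C5 is the inner one. The same two bonds form in both members, C6-C5 and S3-C1. The drawing marks no bond as breaking. C6-N9 and C5-C1, each a triple bond at the start, end up as bonds of the new ring, and N9 stays joined to S3.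

The one group that differs sits directly on C5, an atom that takes a new bond. It is a methyl group in the methyl member, whose alkyne is propyne, and a 3-furyl group in the 3-furyl member. That furan ring holds four carbons and one oxygen, and the alkyne is attached to a ring carbon that has no bond to the oxygen.

Each product is an isothiazole, a five-membered aromatic-drawn ring holding one sulfur and one nitrogen. Going round it, one meets S3, C1, C5, C6 and N9. C1 keeps its hydrogen, and C6 keeps the chlorine-bearing benzene ring.

Each structure is optimised at B3LYP-D3(BJ)/def2-SVP, and the harmonic frequencies are computed on it at the same level; no lower barrier is named where the two lie within 1.0 kcal/mol; for either member a barrier is the height above the separated molecules; the barriers are told at B3LYP-D3(BJ)/def2-SVP, in the gas phase, all of them; the free energies are for 298.15 K, each molecule taken as an ideal gas at 1 atm; from two separated molecules a barrier in free energy also counts the free motion that is lost when the two move as one at the saddle point, which the electronic energy leaves out.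

In electronic energy one finds a barrier of 9.9 kcal/mol for the methyl member and of 6.8 kcal/mol for the 3-furyl member; between the two lies a gap of 3.1 kcal/mol, the 3-furyl member being the lower.

The barriers in free energy are 21.2 kcal/mol for the methyl member and 20.1 kcal/mol for the 3-furyl member: the two lie 1.1 kcal/mol apart, and the 3-furyl member has the lower barrier.

The change from electronic energy to free energy moves the methyl member's barrier by +11.3 kcal/mol and the 3-furyl member's by +13.3 kcal/mol: the gap (the 3-furyl member's barrier less the methyl member's) goes from -3.1 kcal/mol to -1.1 kcal/mol and so moves by 2.0 kcal/mol.

With 312 pairs of 247 reactions of this class counted, a gap moves by 0.4 kcal/mol in the median where a barrier moves by 11.5 kcal/mol (sizes alone), and by 1.0 kcal/mol or less in eight pairs of ten; among the 99 pairs with a called gap in electronic energy the order is the same in free energy for 73, the other way round for none and too close to call for 26; this pair is one of those counted.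

For a further pair of this class, the gap in free energy is usually found within 1.0 kcal/mol of the gap in electronic energy; a single barrier is another matter: its median move, 11.5 kcal/mol, is at least twice the gap's, 0.4 kcal/mol; none of these numbers says how accurate the harmonic treatment is.

Worked on this pair: a move of 2.0 kcal/mol, beyond the 1.0 kcal/mol that eight of ten keep; the pair's order holds: the 3-furyl member has the lower barrier in electronic energy and in free energy.

How often such an estimate holds was counted on some computed cases of the class; for further cases it may hold less often.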